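Which bonds change, between which atoms, when the open chain of this reactant closes to a ring, and what sits at each reacting atom?

As drawn in `CC(C)O[C:9]([N-:6][N+:4]#[C:8]C)=[O:3]>>CC(C)O[c:9]1[n:6][n:4][c:8](C)[o:3]1`, a methyl group sits on C8 and an isopropoxy group sits, through its oxygen, on C9.

As drawn, from left to right, this step is a ring closure of an N-acyl nitrile imine to a 1,3,4-oxadiazole.

The reacting atoms of the reactant stand in one open chain, in the order C8, N4, N6, C9, O3. C8 is one end of this chain: it has a triple bond to N4 and a single bond to the methyl carbon. N4 carries the formal positive charge and has C8 and N6 as its two neighbours. N6 carries the formal negative charge and links N4 to C9. C9 is a carbonyl carbon, with a double bond to O3 and single bonds to N6 and to the isopropoxy oxygen. O3 is the other end of the chain and is bonded to C9 alone. The two formal charges cancel, so the molecule is neutral overall, and no reacting atom carries a hydrogen.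

The two ends of the chain join: C8-O3 forms, and it is the one new bond of the step. No bond breaks. The other three changes are changes of order. The triple bond C8-N4 becomes a double bond, C9-O3 drops to a single bond, and N6-C9 rises to a double bond.

What is new in the product is a five-membered ring that carries no formal charges. In this ring, O3 links C8 and C9, C8 bears the methyl group, and C9 bears the isopropoxy group.

Counted from the reactant at its lowest located minimum; in this class one molecule passes through the saddle point; all at B3LYP-D3(BJ)/def2-SVP in the gas phase, the geometries and harmonic frequencies too.

Vibrations keep half a quantum each even at absolute zero: the zero-point energy; its change on the way to the saddle point goes into the barrier.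

In electronic energy 12.0 kcal/mol, with zero-point energy 11.4 kcal/mol: this reaction's correction comes to -0.6 kcal/mol.

97 reactions counted for the class: a median correction of -0.4 kcal/mol, four in five between -0.5 kcal/mol and -0.3 kcal/mol.

For a further reaction of the class: its electronic barrier less 0.4 kcal/mol, margin 0.1 kcal/mol: enough in at least four of five counted reactions.

Here: 12.0 kcal/mol less 0.4 kcal/mol leaves 11.6 kcal/mol, against 11.4 kcal/mol computed: 0.2 kcal/mol apart, outside the margin.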